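`[H]/[O+]=[C-:7]/[N:3]=[O:5].[NH:4]=[CH2:8]`

Two bonds have to be made: C8-C7 forms and N4-O5 forms. The partners are `[H]/[O+]=[C-:7]/[N:3]=[O:5]` and `[NH:4]=[CH2:8]`, and the product is `O[C:7]1=[N:3][O:5][NH:4][CH2:8]1`, a ring of five atoms as drawn. C8 and N4 are the two ends of the imine, and C8-N4 drops to a single bond. In the other partner C7 and O5 are the outer atoms of a chain of three, with N3 between them, and O5-N3 drops to a single bond, as does the bond from C7 to the OH oxygen, while C7-N3 rises to a double bond. At the saddle point the reacting atoms form a ring of five atoms.

What has to be known before any barrier is quoted? Where the structures come from, what kind of energy is meant, and from which zero the climb is counted. Here is the convention: the level is B3LYP-D3(BJ)/def2-SVP in the gas phase and the energies are given in electronic energy, unless something else is named; a barrier is counted from the separated molecules.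

How high is the climb for the structures as they were optimised? The calculation gives a barrier in electronic energy above the separated molecules at B3LYP-D3(BJ)/def2-SVP in the gas phase that comes to 6.3 kcal/mol.

What is left of this number when the optimised structures are kept and only the energies are worked out anew? The single points yield a barrier in electronic energy above the separated molecules at B3LYP/def2-SVP//B3LYP-D3(BJ)/def2-SVP in the gas phase that comes to 10.1 kcal/mol. Which way is the shift, and how large? For this step, in electronic energy in the gas phase, the change from B3LYP-D3(BJ)/def2-SVP to B3LYP/def2-SVP//B3LYP-D3(BJ)/def2-SVP raises the barrier, counted from the separated molecules, by 3.8 kcal/mol.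

What does a third set of energies say of the same step? The single points there yield a barrier in electronic energy above the separated molecules at ωB97M-V/def2-TZVP//B3LYP-D3(BJ)/def2-SVP in the gas phase that comes to 10.4 kcal/mol. And which way does its shift go, and how large is it? Here, in electronic energy in the gas phase, the change from B3LYP-D3(BJ)/def2-SVP to ωB97M-V/def2-TZVP//B3LYP-D3(BJ)/def2-SVP raises the barrier, counted from the separated molecules, by 4.2 kcal/mol.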